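`O=[C:4]1[CH:3]=[CH:5][C@H:8]1C1OCCO1`

The one change sits on C8: `O=[C:4]1[CH:3]=[CH:5][C@H:8]1C1OCCO1` carries a 1,3-dioxolan-2-yl group there, and `C[Si](C)(C)O[C@@H:8]1[CH:5]=[CH:3][C:4]1=O` carries a trimethylsiloxy group. C3, C4 and C5 carry the same things in both molecules. Read the group at its point of attachment: in the 1,3-dioxolan-2-yl member a carbon bearing two ring oxygens is joined to C8, and in the trimethylsiloxy member an oxygen bearing silicon is joined to C8.

Now the reaction as drawn. The 1,3-dioxolan-2-yl member opens as `O=[C:4]1[CH:3]=[CH:5][C@H:8]1C1OCCO1>>O=[C:4]=[CH:3]/[CH:5]=[CH:8]\C1OCCO1`, and the trimethylsiloxy member opens as `C[Si](C)(C)O[C@@H:8]1[CH:5]=[CH:3][C:4]1=O>>C[Si](C)(C)O/[CH:8]=[CH:5]\[CH:3]=[C:4]=O`. One bond breaks, C4-C8, and the ring becomes an open chain with a ketene at one end. In the drawn product, C4-C3 rises to a double bond, C5-C8 rises to a double bond, and C3-C5 drops to a single bond. The changed group stands directly on C8, an atom that loses a bond.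

A chemist comparing these two has a short list of questions. How high is each barrier? How long is C4-C8 at each transition state? Where does each step end? What charge sits on each end of the breaking bond?

What follows is electronic energy at ωB97M-V/def2-TZVP on geometries from B3LYP-D3(BJ)/def2-SVP in the gas phase wherever nothing else is named, with each barrier counted from the reactant at its lowest located minimum. Putting the two side by side, from the trimethylsiloxy member to the 1,3-dioxolan-2-yl member the barrier in electronic energy above the reactant at its lowest located minimum at ωB97M-V/def2-TZVP//B3LYP-D3(BJ)/def2-SVP in the gas phase goes down by 7.0 kcal/mol, from 37.8 kcal/mol to 30.8 kcal/mol. The method behind the geometries gives its own pair of numbers: the barrier in electronic energy above the reactant at its lowest located minimum at B3LYP-D3(BJ)/def2-SVP in the gas phase for the trimethylsiloxy member, 34.1 kcal/mol, is higher than that for the 1,3-dioxolan-2-yl member, 27.9 kcal/mol.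

Next come the transition states, and for these by bond order is meant the Wiberg bond order in the IAO basis, by charge the IAO charge, at B3LYP-D3(BJ)/def2-SVP. The bond to look at is the one that breaks, with the changed group on one of its ends: C4-C8 at the transition state of the trimethylsiloxy member, 2.10 Å, is shorter than that bond at the transition state of the 1,3-dioxolan-2-yl member, 2.17 Å. Where on the path does each transition state stand? The transition state of the 1,3-dioxolan-2-yl member is late, and the transition state of the trimethylsiloxy member is central.

Where does each step finish once the chain is open? The reaction energy in electronic energy between the reactant and the product, each at its lowest located minimum at ωB97M-V/def2-TZVP//B3LYP-D3(BJ)/def2-SVP in the gas phase for the 1,3-dioxolan-2-yl member, -1.2 kcal/mol, is higher than that for the trimethylsiloxy member, -7.2 kcal/mol.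

Back at the transition states, take the two ends of the breaking bond in turn. On the carbon that holds the changed group, the charge on C8 at the transition state of the 1,3-dioxolan-2-yl member, -0.27 e, is more negative than that at the transition state of the trimethylsiloxy member, 0.00 e. The other end is the ketone carbon, and there the charge on C4 at the transition state of the 1,3-dioxolan-2-yl member, 0.42 e, is more positive than that at the transition state of the trimethylsiloxy member, 0.36 e.

Does the charge on C4 go along with the barrier in this pair?

In this pair the lower barrier in electronic energy above the reactant at its lowest located minimum at ωB97M-V/def2-TZVP//B3LYP-D3(BJ)/def2-SVP in the gas phase goes with the more positive charge on C4 at the transition state.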